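`C[S@:9](=[N:1]S(=O)(=O)CC#N)[C:6](C)(C)[CH3:5]`

Notes to self, start from the drawing. S9 carries a methyl group, the tert-butyl carbon C6 and a double bond to N1. N1 carries the sulfonyl group with its cyanomethyl tail. C5 is one of the three methyl carbons on C6, and H5 is one of its hydrogens, which puts that hydrogen two carbons away from the sulfur. The whole step as drawn: `C[S@:9](=[N:1]S(=O)(=O)CC#N)[C:6](C)(C)[CH3:5]>>C[S:9][NH:1]S(=O)(=O)CC#N.C[C:6](C)=[CH2:5]`.

As drawn, from left to right, this step is a syn elimination of a sulfilimine over five centres, the nitrogen taking the beta hydrogen, giving an alkene and a sulfenamide.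

Reading the two sides: H5-N1 forms, H5-C5 breaks and C6-S9 breaks, while C5-C6 rises to a double bond and N1-S9 drops to a single bond. The sulfur ends up with just its methyl group and N1. How high is the saddle point for this change? And how far apart do the levels of theory put it?

The saddle point and the minima on both sides were optimised at B3LYP-D3(BJ)/def2-SVP, and every other level here is a single point on those geometries. The setting, unless another is named: electronic energy, B3LYP-D3(BJ)/def2-SVP, the gas phase, with a barrier measured from the reactant at its lowest located minimum.

Shifts come before barriers. Begin with the basis set kept and the dispersion term left off: in electronic energy in the gas phase, the change from B3LYP-D3(BJ)/def2-SVP to B3LYP/def2-SVP//B3LYP-D3(BJ)/def2-SVP moves the barrier, counted from the reactant at its lowest located minimum, by 0.8 kcal/mol: the two values count as about the same. Now the dispersion term is back and a new basis set comes in: in electronic energy in the gas phase, the change from B3LYP-D3(BJ)/def2-SVP to B3LYP-D3(BJ)/6-31G(d)//B3LYP-D3(BJ)/def2-SVP raises the barrier, counted from the reactant at its lowest located minimum, by 1.9 kcal/mol. One more swap of basis set: in electronic energy in the gas phase, the change from B3LYP-D3(BJ)/def2-SVP to B3LYP-D3(BJ)/def2-TZVP//B3LYP-D3(BJ)/def2-SVP raises the barrier, counted from the reactant at its lowest located minimum, by 3.8 kcal/mol. That last basis set now stays and the functional is swapped: in electronic energy in the gas phase, the change from B3LYP-D3(BJ)/def2-SVP to PBE0-D3(BJ)/def2-TZVP//B3LYP-D3(BJ)/def2-SVP raises the barrier, counted from the reactant at its lowest located minimum, by 7.1 kcal/mol. One further functional on the same basis set: in electronic energy in the gas phase, the change from B3LYP-D3(BJ)/def2-SVP to ωB97M-V/def2-TZVP//B3LYP-D3(BJ)/def2-SVP raises the barrier, counted from the reactant at its lowest located minimum, by 11.6 kcal/mol.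

What are the barriers themselves, then? Level after level on the same structures (the saddle point and the minima on both sides, from B3LYP-D3(BJ)/def2-SVP), the barrier in electronic energy above the reactant at its lowest located minimum in the gas phase reads 21.8 kcal/mol at B3LYP-D3(BJ)/def2-SVP, 21.0 kcal/mol at B3LYP/def2-SVP, 23.7 kcal/mol at B3LYP-D3(BJ)/6-31G(d), 25.6 kcal/mol at B3LYP-D3(BJ)/def2-TZVP, 28.9 kcal/mol at PBE0-D3(BJ)/def2-TZVP and 33.4 kcal/mol at ωB97M-V/def2-TZVP.

Now the far end of the path, in the same order of levels. What does the step cost or release between reactant and products? The starting level has a 4.9 kcal/mol reaction energy at B3LYP-D3(BJ)/def2-SVP in the gas phase, in electronic energy, between the separate, relaxed molecules of the two sides. With the dispersion term left off, the entry is a -6.1 kcal/mol reaction energy at B3LYP/def2-SVP//B3LYP-D3(BJ)/def2-SVP in the gas phase, in electronic energy, between the separate, relaxed molecules of the two sides. The first swap of basis set brings a 7.8 kcal/mol reaction energy at B3LYP-D3(BJ)/6-31G(d)//B3LYP-D3(BJ)/def2-SVP in the gas phase, in electronic energy, between the separate, relaxed molecules of the two sides. The second brings a 7.7 kcal/mol reaction energy at B3LYP-D3(BJ)/def2-TZVP//B3LYP-D3(BJ)/def2-SVP in the gas phase, in electronic energy, between the separate, relaxed molecules of the two sides. The next functional brings a 12.8 kcal/mol reaction energy at PBE0-D3(BJ)/def2-TZVP//B3LYP-D3(BJ)/def2-SVP in the gas phase, in electronic energy, between the separate, relaxed molecules of the two sides. The last one brings a 9.6 kcal/mol reaction energy at ωB97M-V/def2-TZVP//B3LYP-D3(BJ)/def2-SVP in the gas phase, in electronic energy, between the separate, relaxed molecules of the two sides.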